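`[CoH:5]<-1(<-[C-]#[O+])(<-[CH:4](C[C@H]2C(N(C=O)[C@H]3CCN([C@H]23)C(=O)OCc2ccccc2)=O)=[CH2:1]1)(<-[P:2](C)(c1ccccc1)C)<-[C-]#[O+]`

A terminal alkene, C4-C1, lies side-on on the cobalt centre Co5, which also holds the hydride H5, and C4 carries a methylene link to two fused five-membered rings, one a lactam with a formyl group on its nitrogen, the other a pyrrolidine with a benzyl carbamate on its nitrogen: `[CoH:5]<-1(<-[C-]#[O+])(<-[CH:4](C[C@H]2C(N(C=O)[C@H]3CCN([C@H]23)C(=O)OCc2ccccc2)=O)=[CH2:1]1)(<-[P:2](C)(c1ccccc1)C)<-[C-]#[O+]>>[Co:5](<-[C-]#[O+])([CH2:1][CH2:4]C[C@H]1C(=O)N(C=O)[C@H]2CCN([C@H]12)C(OCc1ccccc1)=O)(<-[C-]#[O+])<-[P:2](c1ccccc1)(C)C`. In kind, the step is an insertion of an alkene into a cobalt-hydrogen bond that gives the linear alkyl. C4-H5 forms, and Co5-H5 and Co5-C4 pass into an agostic contact. At the start Co5 holds dimethylphenylphosphine and two carbon monoxide ligands. The origin of both geometries and energies is the neural network potential OrbMol v2; OrbMol v2 approximates ωB97M-V/def2-TZVPD, and a small network taught at this level on like steps corrected both geometries and energies. At the start the alkene is already lined up with the bond from Co5 to H5. At the start P2 stands beside H5 on Co5, and at the end it still stands beside H5. In the drawn end, Co5 keeps the phosphine and both carbon monoxide ligands and carries the alkyl chain through C1, while the fused rings stay as they were.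

The forecaster had the structures, the type of step, the method and a remark on the start, and no number. The forecaster judged the metal electron-rich and took the phosphine for a strong donor that made H5 more hydridic and strengthened back-donation into the alkene. It reasoned that this back-donation stabilised the start slightly and modestly raised the cost of reaching the saddle point, compared with an all-carbonyl metal. It expected a low barrier, as little reorganisation was needed and hydrogen, whose spherical orbital can bond in two directions at once, moves easily. It judged P2 small enough to add only mild pressure, and it placed the bicyclic lactam too far from the metal to affect the barrier much. It expected a fairly early, four-centred saddle point in which the hydrogen stayed strongly attached to the metal and had only begun to reach C4. It reasoned that the product, an unsaturated linear alkyl, gained a strong metal-carbon bond and a new carbon-hydrogen bond but lost the alkene's hold on the metal. It expected an agostic contact from the chain to recover part of the cost of the vacant site, leaving moderate exothermicity overall.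

Energies are gas-phase electronic energy, counted from the first minimum. The path makes a climb of 2.8 kcal/mol to the saddle point. One starting conformer underlies the barrier. For the barrier the forecast came to 7.0 kcal/mol, 4.2 kcal/mol too high. The end lies 5.5 kcal/mol below the start, and the path has a return barrier of 8.3 kcal/mol. On the end minus the start the forecaster gave -6.0 kcal/mol, which is 0.5 kcal/mol too low. In one direction, forward or back, the barrier is near the method's error.

Turning to the geometry, at the top of the barrier C4-H5 is 1.64 Å, in the final form 1.17 Å. The guess of 1.70 Å for C4-H5 at the saddle proved 0.06 Å too long. Co5-H5 runs from 1.48 Å through 1.50 Å at the top of the barrier to 1.73 Å. For Co5-H5 at the saddle the forecast was 1.55 Å, 0.05 Å too long. At the top of the barrier Co5-C4 reads 2.15 Å; it is 2.23 Å in the starting form and 2.22 Å in the final form. At the end H5 and C4 are held by Co5 in an agostic contact, which the drawing omits. Within the carbon framework, C4-C1 passes from 1.36 Å in the starting form to 1.40 Å at the top of the barrier and to 1.50 Å in the final form. Co5-C1 goes from 2.06 Å at the top of the barrier to 1.95 Å in the final form. The angle C1-Co5-H5 is 88° at the top of the barrier. Around the metal, Co5-P2 moves from 2.19 Å through 2.21 Å at the top of the barrier to 2.24 Å.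

The complex was computed as a singlet at all three points. Zero-point energy is left out of the electronic energies, while a hydrogen moves in this step. Forms with the ligands rearranged were not computed. No other reactive group of the molecule was tried. The earlier and later steps of the cycle were not computed. The drawing fixed which carbon ends on cobalt, and the calculation did not choose it.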